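Look at the two molecules before anything else. In `C[C:6](=[CH2:7])[C:3](C)=[O:9]` a methyl group sits on C6 and another on C3, C7 is a bare methylene end, and O9 is the carbonyl oxygen on C3. In `C1C[CH:4]=[CH:2]1` the atoms C2 and C4 share the double bond of a four-membered ring and carry nothing but hydrogen. What must happen on the way to `C[C:6]1=[C:3](C)[O:9][C@@H:4]2CC[C@@H:2]2[CH2:7]1`? The bond C7-C2 forms and the bond O9-C4 forms. C6-C3 rises to a double bond, while C7-C6, C3-O9 and C2-C4 each drop to a single bond. At the saddle point the reacting atoms make a ring of six atoms, in the exo shape.

How high would you put the climb from the drawings alone? The forecaster reasoned that the two methyl groups give the enone only weak help and that the plain alkene offers poor electronic matching. It thought that the small ring should make the alkene more willing to give up its double bond, so the climb should ease somewhat. For the reaction energy the forecaster argued that trading three double bonds for two single bonds and one new double bond should release energy, and it expected the saturated small ring to add to that.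

Now you need a convention: the level is ωB97M-V/def2-TZVP//B3LYP-D3(BJ)/def2-SVP in the gas phase and the energies are given in electronic energy, unless something else is named; a barrier is counted from the separated molecules. With that fixed, the saddle point stands at a barrier in electronic energy above the separated molecules at ωB97M-V/def2-TZVP//B3LYP-D3(BJ)/def2-SVP in the gas phase that comes to 24.3 kcal/mol. On the height of the climb, the blind forecast of 26.0 kcal/mol for the barrier in electronic energy above the separated molecules at ωB97M-V/def2-TZVP//B3LYP-D3(BJ)/def2-SVP in the gas phase lies 1.7 kcal/mol over the calculated value and counts as a hit. The two sides of the reaction are linked by a -31.7 kcal/mol reaction energy in electronic energy between the separate, relaxed molecules of the two sides at ωB97M-V/def2-TZVP//B3LYP-D3(BJ)/def2-SVP in the gas phase. The blind forecast of -27.0 kcal/mol for the reaction energy in electronic energy between the separate, relaxed molecules of the two sides at ωB97M-V/def2-TZVP//B3LYP-D3(BJ)/def2-SVP in the gas phase lies 4.7 kcal/mol over the calculated value.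

Is that one number the barrier? It is one of several. Zero-point energy is the vibrational energy that a molecule keeps even in its lowest state. Adding it, going from electronic energy to electronic energy with zero-point energy at B3LYP-D3(BJ)/def2-SVP in the gas phase raises the barrier, counted from the separated molecules, by 1.4 kcal/mol. One kind further, going from electronic energy to enthalpy at B3LYP-D3(BJ)/def2-SVP in the gas phase moves the barrier, counted from the separated molecules, by 0.6 kcal/mol, which counts as about the same. With the free energy you arrive at a barrier in free energy (harmonic, 1 atm) above the separated molecules at ωB97M-V/def2-TZVP//B3LYP-D3(BJ)/def2-SVP in the gas phase that comes to 38.2 kcal/mol. Treat the low modes differently and you have a barrier in free energy (low modes after Grimme, 1 atm) above the separated molecules at ωB97M-V/def2-TZVP//B3LYP-D3(BJ)/def2-SVP in the gas phase that comes to 38.3 kcal/mol. Change the standard state as well and you have a barrier in free energy (low modes after Grimme, 1 M) above the separated molecules at ωB97M-V/def2-TZVP//B3LYP-D3(BJ)/def2-SVP in the gas phase that comes to 36.4 kcal/mol.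

What do other levels say of the same saddle point? Side by side, on the geometries optimised at B3LYP-D3(BJ)/def2-SVP, the saddle point's and those of the minima on both sides, the barrier in electronic energy above the separated molecules in the gas phase comes to 17.2 kcal/mol at B3LYP-D3(BJ)/def2-SVP, 20.8 kcal/mol at M06-2X/6-31G(d), 24.4 kcal/mol at M06-2X/def2-TZVP, 23.3 kcal/mol at ωB97X-D/6-311+G(d,p) and 24.3 kcal/mol at ωB97M-V/def2-TZVP. Against the level of the geometry, in electronic energy in the gas phase, the change from B3LYP-D3(BJ)/def2-SVP to M06-2X/6-31G(d)//B3LYP-D3(BJ)/def2-SVP raises the barrier, counted from the separated molecules, by 3.6 kcal/mol. Likewise, in electronic energy in the gas phase, the change from B3LYP-D3(BJ)/def2-SVP to M06-2X/def2-TZVP//B3LYP-D3(BJ)/def2-SVP raises the barrier, counted from the separated molecules, by 7.2 kcal/mol. And finally, in electronic energy in the gas phase, the change from B3LYP-D3(BJ)/def2-SVP to ωB97X-D/6-311+G(d,p)//B3LYP-D3(BJ)/def2-SVP raises the barrier, counted from the separated molecules, by 6.1 kcal/mol.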